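What could the forecaster see, and what could it not? You should know that before anything else. It had the two structures and the list of bonds that change, and it had no number of the calculation: no energy, no length, no charge. So start where it started, with the reaction as drawn: `COC(=O)[c:7]1c(=O)o[cH:4][cH:3][cH:9]1.C[C:2](Br)=[CH2:1]>>COC(=O)[C@:7]12C(=O)O[C@H:4]([CH:3]=[CH:9]1)[CH2:1][C@:2]2(C)Br`. As drawn, from left to right, this step is a Diels-Alder reaction of a 2-pyrone with an alkene. Partner A is `COC(=O)[c:7]1[cH:9][cH:3][cH:4]oc1=O`, which bears C3, C4, C7 and C9, and partner B is `[CH2:1]=[C:2](C)Br`, which bears C1 and C2.

What can you read off the drawing? Partner A is a ring of six atoms with one ring oxygen. C7 carries the ester group, and C4 is bonded to the ring oxygen. In partner B, C2 carries a methyl group and a bromine, and C1 is a methylene end. C7-C2 and C4-C1 are the two bonds that form, and C9-C3 rises to a double bond in the product, while C2-C1, C7-C9 and C3-C4 drop to single bonds.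

What did the forecaster make of this? The forecaster reasoned that C4-C1 would close tightly because it would join an unsubstituted ring carbon to a methylene end. It expected C7-C2 to lag because that bond would join the ester-bearing carbon to the carbon with the methyl and the bromine. The forecaster thought that the ester on C7 and the bromine on C2 would push the same way, toward a shorter C4-C1 and a longer C7-C2. It guessed a length for each of the two bonds on that picture. The forecaster reasoned that the ring would lose some stabilization on its way to a bridged bicycle, and it expected a transition state near the midpoint of the bond-forming coordinate. The forecaster judged the polarity mismatch of the partners to be mild, and it guessed a figure for the barrier from that and from the lost stabilization.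

Now the calculation. What does the path look like? The path has a single stage. The saddle point carries a single imaginary frequency of 528i cm-1. C4-C1 makes up 83% of the stretching of the two forming bonds in the imaginary mode, and C7-C2 makes up 17% of the stretching of the two forming bonds in the imaginary mode.

Where do the two new bonds stand at that point? The optimised structure has C7-C2 at 2.63 Å at the transition state, and the forecast of 2.55 Å for C7-C2 was 0.08 Å too short, which counts as a hit. Turn to the other new bond and you find C4-C1 at 1.94 Å, and the forecast of 2.15 Å for C4-C1 was 0.21 Å too long. For comparison, look at the product, where the calculation has C7-C2 at 1.57 Å at the product end of the path and C4-C1 at 1.53 Å.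

How far have these bonds come? Charges are IAO charges and bond orders are Wiberg bond orders in the IAO basis, at B3LYP-D3(BJ)/def2-SVP. The bond order of C7-C2 at the transition state, 0.22, is smaller than that of C4-C1, 0.52. C7-C2 has covered 23% of the way to its product bond order at the transition state, and C4-C1 has covered 53% of the way to its product bond order. The two forming bonds have made 38% of their change in bond order on average. Within the ring of partner A the structure shows a bond order of 1.52 for C9-C3, a bond order of 1.33 for C7-C9 and a bond order of 1.25 for C3-C4. Partner B shows a bond order of 1.42 for C2-C1. So what is the look of this saddle point? The blind forecast that the transition state would be central does not hold: this is an early transition state.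

Next, the frontier orbitals of the two partners. The gap from the HOMO of partner B to the LUMO of partner A at B3LYP-D3(BJ)/def2-SVP, 4.4 eV, is smaller than the gap from the HOMO of partner A to the LUMO of partner B at B3LYP-D3(BJ)/def2-SVP, 6.8 eV. As for electrons on the move, partner B has given up 0.13 e of charge at the transition state, and partner A has taken up 0.13 e of charge at the transition state.

That leaves the energies. What follows is electronic energy at ωB97M-V/def2-TZVP on geometries from B3LYP-D3(BJ)/def2-SVP in the gas phase wherever nothing else is named, with each barrier counted from the separated molecules. From one end of the step to the other, you get a -28.2 kcal/mol reaction energy in electronic energy between the separate, relaxed molecules of the two sides at ωB97M-V/def2-TZVP//B3LYP-D3(BJ)/def2-SVP in the gas phase. And what does it cost to reach the saddle point? Partner A needs 24.5 kcal/mol of electronic energy to distort partner A into its transition-state shape at B3LYP-D3(BJ)/def2-SVP in the gas phase. Partner B needs 13.5 kcal/mol of electronic energy to distort partner B into its transition-state shape at B3LYP-D3(BJ)/def2-SVP in the gas phase. Against these stands an electronic interaction energy of -23.2 kcal/mol between the two distorted partners at the transition state at B3LYP-D3(BJ)/def2-SVP in the gas phase. The 24.5 kcal/mol of electronic energy to distort partner A, the 13.5 kcal/mol of electronic energy to distort partner B and the electronic interaction energy of -23.2 kcal/mol between them add up to the barrier of 14.8 kcal/mol in electronic energy above the separated molecules at B3LYP-D3(BJ)/def2-SVP in the gas phase. The final figure for the climb is a 21.0 kcal/mol barrier in electronic energy above the separated molecules at ωB97M-V/def2-TZVP//B3LYP-D3(BJ)/def2-SVP in the gas phase, and the blind forecast of 24.0 kcal/mol for the barrier in electronic energy above the separated molecules at ωB97M-V/def2-TZVP//B3LYP-D3(BJ)/def2-SVP in the gas phase was 3.0 kcal/mol too high.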